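Question: how does `[CH3:7][CH2:2][CH:9](O)C[C:1](C)=[O:5]` split off ethylene and close a three-membered ring, and where along the path does the cost fall?

Read the drawn structure. C1 is a ketone carbon: it carries a methyl group, the doubly bonded oxygen O5 and a methylene group that leads to C9. C9 bears a hydroxyl group and the ethyl chain made of C2 and C7, and H7 is one of the hydrogens on the terminal carbon C7. The labelled reaction is `C[C:1](C[CH:9](O)[CH2:2][CH3:7])=[O:5]>>C[C:1]1([OH:5])C[CH:9]1O.[CH2:7]=[CH2:2]`. Four bonds change as drawn. C9-C1 forms, and that closes a ring of three carbons. O5-H7 forms, which turns the ketone oxygen into a second hydroxyl group. C9-C2 breaks and C7-H7 breaks, so C2 and C7 leave as `[CH2:7]=[CH2:2]`, beside `C[C:1]1([OH:5])C[CH:9]1O`. C2-C7 rises to a double bond and C1-O5 drops to a single bond. The reacting atoms C1, O5, H7, C7, C2 and C9 form a ring of six atoms at the transition state.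

What would one expect from the structures alone? The forecaster reasoned that nothing here is charged or catalysed. It reasoned that the ketone oxygen would accept a hydrogen only reluctantly and that a methyl group would give one up poorly. It expected the small ring of the product to cost energy, with only the released ethylene as compensation, and it therefore expected a very costly step. The forecaster argued that the light hydrogen should move first, so that C7-H7 would give way before C9-C2. The forecaster concluded that the heavy atoms would rearrange only afterwards, and that the path would run in two stages over a single saddle. The forecaster thought that ring closure would be the costly part, so the transition state should come late.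

Now the path itself. Two conventions are needed: energies are given in electronic energy at B3LYP-D3(BJ)/def2-SVP in the gas phase, unless something else is named, and a barrier is counted from the minimum at the reactant end of the path, and the bond orders are of Wiberg's kind, in the IAO basis.

At a point in the opening part of the stretch the thing to look at is the carbon chain beside the hydrogen: at 23% of the stretch of the path in which the bonds change the electronic energy at B3LYP-D3(BJ)/def2-SVP in the gas phase is 57.1 kcal/mol above the minimum at the reactant end of the path, with C9-C1 at 2.17 Å (bond order 0.09), O5-H7 at 1.84 Å (0.04), C9-C2 at 2.09 Å (0.80), C7-H7 at 1.09 Å (0.90).

Where does the summit stand? In the calculation, the transition state lies at 68% of the stretch of the path in which the bonds change. On its position: the blind forecast that the transition state would be late does not hold: judged by how far the bond changes have come, the transition state is central.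

Beyond the summit, look at H7 between its two partners and at the two bonds of C9: at 75% of the stretch of the path in which the bonds change the electronic energy at B3LYP-D3(BJ)/def2-SVP in the gas phase is 85.7 kcal/mol above the minimum at the reactant end of the path, with C9-C1 at 1.83 Å (bond order 0.64), O5-H7 at 1.10 Å (0.60), C9-C2 at 2.47 Å (0.15), C7-H7 at 1.52 Å (0.25).

Do the bonds change one after the other? Each has its own mark in the calculation. For the chain, C9-C2 is half changed at 56% of the stretch of the path in which the bonds change, and for the ring, C9-C1 is half changed at 66% of that stretch. For the hydrogen, C7-H7 is half changed at 69% of that stretch, and O5-H7 is half changed at 70% of that stretch. At the saddle itself, at the transition state, C9-C2 is further along than C7-H7. On the sequence: the blind forecast that C7-H7 would change before C9-C2 along the path has the numbers leaning against it: they put C9-C2 ahead, though not by enough on every measure for a firm call. On the shape of the path: the forecast that the path would run in two stages does not hold: along the path the bonds change in one stage.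

How high is the summit? The calculation gives a 90.2 kcal/mol barrier in electronic energy above the minimum at the reactant end of the path at B3LYP-D3(BJ)/def2-SVP in the gas phase. On the same geometries it gives a 95.1 kcal/mol barrier in electronic energy above the minimum at the reactant end of the path at ωB97M-V/def2-TZVP//B3LYP-D3(BJ)/def2-SVP in the gas phase. On the height: the blind forecast of 68.0 kcal/mol for the barrier in electronic energy above the minimum at the reactant end of the path at B3LYP-D3(BJ)/def2-SVP in the gas phase came out 22.2 kcal/mol too low.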